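What happens along the path of the step `CC(C)C[C:7](=[O:2])[N:3](C)[SiH3:8]>>CC(C)C/[C:7]([O:2][SiH3:8])=[N:3]\C`, and how high is its barrier? On the left, N3 carries a methyl group and the silyl group Si8 and is bonded to C7. C7 carries the carbonyl oxygen O2 and an isobutyl group. On the right, Si8 sits on O2, and N3 keeps its methyl group. The new Si8-O2 bond forms and Si8-N3 breaks. As drawn, N3-C7 rises to a double bond and C7-O2 drops to a single bond. The step drawn here, read from left to right, is a 1,3-shift of a silyl group from nitrogen to oxygen.

From these structures the forecaster reasoned that Si8 would be bound to N3 and O2 at once, in a cyclic arrangement with C7 as the hinge. The forecaster reasoned that the two bond changes would share this geometry and so would happen in one stage. It expected Si8-O2 to change before Si8-N3, since silicon should accept a fifth contact readily. The forecaster argued that trading the carbon-oxygen pi bond for a carbon-nitrogen pi bond would cost energy, and it thought that the cyclic arrangement would add to the barrier. The transition state should be central, since the forecaster pictured the silyl group shared evenly between the two heteroatoms at the saddle point.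

For the energies along the path, barriers are counted from the minimum at the reactant end of the path; unless something else is named they are given in electronic energy, in the gas phase, at B3LYP-D3(BJ)/def2-SVP. For the bonds, by bond order is meant the Wiberg bond order in the IAO basis, by charge the IAO charge. Turning to Si8 and its two neighbours O2 and N3, at 25% of the stretch of the path in which the bonds change the electronic energy at B3LYP-D3(BJ)/def2-SVP in the gas phase is 7.2 kcal/mol above the minimum at the reactant end of the path, with Si8-O2 at 2.10 Å (bond order 0.26), Si8-N3 at 1.89 Å (0.67).

Where does the transition state lie? The transition state lies at 47% of the stretch of the path in which the bonds change. As to its position, the blind forecast that the transition state would be central holds: judged by how far the bond changes have come at the transition state, 53% on average (under 40% early, over 60% late), the transition state is central; the per cent of the stretch says where it lies on the way, which is another measure.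

How high is the saddle point? The calculation gives a 10.5 kcal/mol barrier in electronic energy above the minimum at the reactant end of the path at ωB97M-V/def2-TZVP//B3LYP-D3(BJ)/def2-SVP in the gas phase. Beside it stands a 12.7 kcal/mol barrier in electronic energy above the minimum at the reactant end of the path at B3LYP-D3(BJ)/def2-SVP in the gas phase. The blind forecast of 22.0 kcal/mol for the barrier in electronic energy above the minimum at the reactant end of the path at B3LYP-D3(BJ)/def2-SVP in the gas phase came out 9.3 kcal/mol too high.

Do Si8-O2 and Si8-N3 change together or one after the other? Si8-O2 reaches half of its change at 41% of the stretch of the path in which the bonds change, and Si8-N3 reaches half of its change at 50% of that stretch. The blind forecast that Si8-O2 would change before Si8-N3 along the path has the numbers leaning in its favour: they put Si8-O2 ahead, though not by enough on every measure for a firm call. On the shape of the path, the forecast that the path would run in one stage holds: along the path the bonds change in one stage.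

The bond to look at next is Si8-N3: at 98% of the stretch of the path in which the bonds change the electronic energy at B3LYP-D3(BJ)/def2-SVP in the gas phase is 5.7 kcal/mol above the minimum at the reactant end of the path, with Si8-O2 at 1.74 Å (bond order 0.70), Si8-N3 at 2.53 Å (0.14). The step as a whole comes with a reaction energy of 4.8 kcal/mol in electronic energy between the minima at the two ends of the path at B3LYP-D3(BJ)/def2-SVP in the gas phase.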